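Start with what sits on the reacting atoms in `[Cl:9][C:6][Cl:1].Br[C:7]#[CH:3]>>Br[C:7]1=[CH:3][C@:6]1([Cl:9])[Cl:1]`. C6 carries two chlorine atoms, Cl1 and Cl9, and has no other neighbour. C7 carries bromine, and C3 carries one hydrogen. As drawn, from left to right, this step is an addition of a singlet carbene to an alkyne (a cyclopropene forms). What are you looking at on each side? On the left stand two molecules: dichlorocarbene, whose carbon C6 has two bonds as drawn, and bromoacetylene, the alkyne of C3 and C7. On the right stands one molecule, a cyclopropene with a ring of three carbons. Which bonds are new? C6-C3 and C6-C7, which join the carbene carbon to both alkyne carbons. And which bond is gone? None is gone: C3-C7 is drawn triple on the left and double on the right. What do you see at the reacting atoms on the right? C6 is the saturated ring carbon with four neighbours, while C3 and C7 have three neighbours each. One set of geometries, optimised at B3LYP-D3(BJ)/def2-SVP, serves both levels; electronic energies in the gas phase are used throughout; reaction energies are differences between the separate, relaxed molecules of the two sides. At B3LYP-D3(BJ)/def2-SVP this step's reaction energy is -73.9 kcal/mol; at B3LYP-D3(BJ)/def2-TZVP it is -66.9 kcal/mol: the reaction energy shifts by +7.0 kcal/mol. In this class, with 239 steps counted, the median shift is +8.1 kcal/mol, with eight of ten between +6.8 kcal/mol and +9.2 kcal/mol; among those counted, this step lies inside that span. Given a further step of the class, its reaction energy at B3LYP-D3(BJ)/def2-SVP plus 8.1 kcal/mol stands for the one at B3LYP-D3(BJ)/def2-TZVP, give or take 1.3 kcal/mol, that span's farthest reach from its median; it is the shift's spread that the margin measures: how near either level comes to the true value is another matter. Worked on this step, -73.9 kcal/mol plus 8.1 kcal/mol makes -65.8 kcal/mol, against -66.9 kcal/mol at B3LYP-D3(BJ)/def2-TZVP, 1.1 kcal/mol away, inside the margin.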